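`Cl/[CH:9]=[CH:3]/[CH:5]=[CH2:8].O=C1C=CC(=O)[CH:1]=[C:4]1Br`

Two new bonds have to be made, C8-C4 and C9-C1, each of which forms between the diene `Cl/[CH:9]=[CH:3]/[CH:5]=[CH2:8]` and the bromoquinone `O=C1C=CC(=O)[CH:1]=[C:4]1Br`. No bond of either molecule is cut outright. In the diene, C8-C5 drops to a single bond and C3-C9 drops to a single bond, while C5-C3 rises to a double bond. In the quinone, C4-C1 drops to a single bond. C9 carries the chlorine and C4 carries the bromine, so the chlorine-bearing end of the diene is joined to the unsubstituted carbon C1, and the methylene end C8 is joined to the bromine-bearing carbon C4. The product `O=C1C=CC(=O)[C@]2(Br)CC=C[C@H](Cl)[C@H]12` holds a new cyclohexene ring beside the enedione ring. At the saddle point the reacting atoms form a ring of six atoms, and its shape is endo.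

The saddle point and the minima on both sides of it were optimised at B3LYP-D3(BJ)/def2-SVP in the gas phase. All other levels enter as single points on those structures. How high is the barrier at the level of the geometries? What does each further level give for it? How does the reaction energy stand at each level? As a convention, what follows is electronic energy at B3LYP-D3(BJ)/def2-SVP in the gas phase wherever nothing else is named, with each barrier counted from the separated molecules.

For the approach of the two molecules the optimisation level yields an 8.8 kcal/mol barrier in electronic energy above the separated molecules at B3LYP-D3(BJ)/def2-SVP in the gas phase. A single point at the next level gives a 24.1 kcal/mol barrier in electronic energy above the separated molecules at B3LYP/6-31G(d)//B3LYP-D3(BJ)/def2-SVP in the gas phase. With the other basis set the result is a 23.8 kcal/mol barrier in electronic energy above the separated molecules at B3LYP/def2-SVP//B3LYP-D3(BJ)/def2-SVP in the gas phase. Next comes a 15.6 kcal/mol barrier in electronic energy above the separated molecules at M06-2X/def2-TZVP//B3LYP-D3(BJ)/def2-SVP in the gas phase. The remaining level gives a 15.7 kcal/mol barrier in electronic energy above the separated molecules at ωB97M-V/def2-TZVP//B3LYP-D3(BJ)/def2-SVP in the gas phase.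

The reaction energies are taken in the same order. Ring formation comes with a -43.9 kcal/mol reaction energy in electronic energy between the separate, relaxed molecules of the two sides at B3LYP-D3(BJ)/def2-SVP in the gas phase. The second level has a -28.0 kcal/mol reaction energy in electronic energy between the separate, relaxed molecules of the two sides at B3LYP/6-31G(d)//B3LYP-D3(BJ)/def2-SVP in the gas phase. The third has a -30.0 kcal/mol reaction energy in electronic energy between the separate, relaxed molecules of the two sides at B3LYP/def2-SVP//B3LYP-D3(BJ)/def2-SVP in the gas phase. Then there is a -40.3 kcal/mol reaction energy in electronic energy between the separate, relaxed molecules of the two sides at M06-2X/def2-TZVP//B3LYP-D3(BJ)/def2-SVP in the gas phase. The list closes with a -44.2 kcal/mol reaction energy in electronic energy between the separate, relaxed molecules of the two sides at ωB97M-V/def2-TZVP//B3LYP-D3(BJ)/def2-SVP in the gas phase.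

The shifts against the level of the geometries come next, level by level. Going from B3LYP-D3(BJ)/def2-SVP to B3LYP/6-31G(d)//B3LYP-D3(BJ)/def2-SVP, in electronic energy in the gas phase, raises the barrier, counted from the separated molecules, by 15.3 kcal/mol. Going from B3LYP-D3(BJ)/def2-SVP to B3LYP/def2-SVP//B3LYP-D3(BJ)/def2-SVP, in electronic energy in the gas phase, raises the barrier, counted from the separated molecules, by 14.9 kcal/mol. Going from B3LYP-D3(BJ)/def2-SVP to M06-2X/def2-TZVP//B3LYP-D3(BJ)/def2-SVP, in electronic energy in the gas phase, raises the barrier, counted from the separated molecules, by 6.8 kcal/mol. Going from B3LYP-D3(BJ)/def2-SVP to ωB97M-V/def2-TZVP//B3LYP-D3(BJ)/def2-SVP, in electronic energy in the gas phase, raises the barrier, counted from the separated molecules, by 6.9 kcal/mol.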